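What comes to mind on seeing `[CH2:3]=[CH2:2].CN[C:5](=O)[CH2:8]C>>CN[C:5](=O)[CH2:2][CH2:3][CH2:8]C`? The forecaster thought of an insertion: the ethylene double bond would enter the single bond between the carbonyl carbon C5 and the alpha carbon C8, in one event through four centres. Partner A is `C[CH2:8][C:5](=O)NC`, which bears C5 and C8, and partner B is `[CH2:3]=[CH2:2]`, which bears C2 and C3. The drawing itself demands this much: C2-C5 forms, C3-C8 forms, C8-C5 breaks, and C2-C3 drops to a single bond. The reacting atoms make a ring of four atoms at the transition state.

What should such an exchange cost? The forecaster reasoned that a four-centre exchange of this kind would be orbitally disfavoured. The forecaster judged that this mismatch should fix the height of the barrier.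

Would the two new bonds grow evenly? The forecaster argued that the amide carbonyl should help somewhat. As C8-C5 stretched, the acyl fragment on C5 should accept electron density from the ethylene pi bond. The forecaster inferred that this asymmetry would put C2-C5 ahead of C3-C8, and it guessed a separate length for each bond.

Where on the path should the saddle point lie? The forecaster reasoned that the orbital mismatch would force extensive reorganisation before the product bonds gave any stabilisation, so the transition state should sit near the middle of the path.

Each of these claims needs its own test, and the energy comes first. Energies are given in electronic energy at M06-2X/def2-TZVP//B3LYP-D3(BJ)/def2-SVP in the gas phase, unless something else is named, and a barrier is counted from the separated molecules. Which partner pays for the climb? The electronic distortion energy of partner A at B3LYP-D3(BJ)/def2-SVP in the gas phase, 75.1 kcal/mol, is larger than that of partner B, 10.8 kcal/mol. The balance of the energies can then be checked: the 75.1 kcal/mol of electronic energy to distort partner A, the 10.8 kcal/mol of electronic energy to distort partner B and the electronic interaction energy of 3.4 kcal/mol between them add up to the barrier of 89.3 kcal/mol in electronic energy above the separated molecules at B3LYP-D3(BJ)/def2-SVP in the gas phase. One barrier still has to be known, the one the convention above refers to. The calculation arrives at a barrier of 90.0 kcal/mol in electronic energy above the separated molecules at M06-2X/def2-TZVP//B3LYP-D3(BJ)/def2-SVP in the gas phase. The blind forecast of 92.0 kcal/mol for the barrier in electronic energy above the separated molecules at M06-2X/def2-TZVP//B3LYP-D3(BJ)/def2-SVP in the gas phase was 2.0 kcal/mol too high, which counts as a hit.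

Next comes the geometry of the saddle point, one bond at a time. The optimised structure has C2-C5 measuring 1.71 Å at the transition state, with C2-C5 measuring 1.52 Å at the product end of the path. The blind forecast of 2.10 Å for C2-C5 at the transition state was 0.39 Å too long. The other new bond needs the same check: the calculation has C3-C8 measuring 2.24 Å, with C3-C8 measuring 1.53 Å at the product end of the path. The blind forecast of 2.30 Å for C3-C8 at the transition state was 0.06 Å too long, which counts as a hit. The bond that breaks starts as C8-C5 measuring 1.53 Å at the reactant end of the path and stands at C8-C5 measuring 1.89 Å at the transition state.

Lengths alone leave open how far each change has gone, and that needs a second measure. By bond order is meant the Wiberg bond order in the IAO basis, by charge the IAO charge, at B3LYP-D3(BJ)/def2-SVP. Which way has charge moved by the saddle point? Partner B has given up 0.25 e of charge at the transition state, and partner A has taken up 0.25 e of charge at the transition state. What remains of the double bond? The saddle point shows a C2-C3 bond order of 1.24 at the transition state. And the three bonds on the list? C2-C5 has made 67% of its change in bond order, and C3-C8 has made 26% of its change in bond order. C8-C5 has made 42% of its change in bond order. On average the three forming and breaking bonds stand at 45% of their change in bond order. The blind forecast that the transition state would be central holds: this is a central transition state.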